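What could the forecaster see, and what not? It saw the two reactants, `[NH:6]=[CH2:7]` and `[H]/N=[CH:4]/[NH:5]C(=O)O`, the product `[H]/N=[CH:4]/[NH:6][CH2:7][NH:5]C(=O)O`, the list of bonds that change, and the method to be used. It saw no energy, no distance and no bond order.

What do the drawn structures say on their own? N5 is bonded to C4 in the second reactant, and N6 is doubly bonded to C7 in the small one. In the product N6 and C7 stand between C4 and N5. So C7-N5 forms, N6-C4 forms and N5-C4 breaks. The four labelled atoms make a ring of four at the transition state.

How did the forecaster reason toward a barrier? The forecaster thought that C4 would take up the lone pair of N6. It reasoned that N5 would be a weak partner, its lone pair being shared out to both sides, and that the open carbon C7 should nonetheless let the second bond form. A ring of four with no special stabilisation should be costly, the forecaster argued, and the breaking bond was thought to have some double-bond character. The forecaster judged that the well-paired partners should take a little off the cost.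

What did it expect of the geometry? The forecaster pictured N6-C4 as the more advanced of the two new bonds, since it thought N6 the better attacker and C4 the more polarised carbon. C7-N5 was expected to be the longer one at the saddle point. The forecaster assumed that the two sides would lie close in energy, so that the transition state should be central.

What does the ring look like at the saddle point? The calculation gives lengths of 1.74 Å for C7-N5 and 1.81 Å for N6-C4 and 1.63 Å for N5-C4 at the transition state. On the two new bonds: C7-N5 at the transition state, 1.74 Å, is shorter than N6-C4, 1.81 Å. The forecaster's guess that C7-N5 would be the longer one did not hold.

What do bond order and charge mean here? In what comes next, the charges are IAO charges and the bond orders are of Wiberg's kind, in the IAO basis, at B3LYP-D3(BJ)/def2-SVP on the data set's geometries. The calculation gives a C7-N5 bond order of 0.62 at the transition state, an N6-C4 bond order of 0.53 and an N5-C4 bond order of 0.72. For the fourth side of the ring it gives a C7-N6 bond order of 1.27.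

How far has each bond come? On the new bonds: C7-N5 stands at 64% of its change in bond order, and N6-C4 stands at 46% of its change in bond order. The forecaster's guess that N6-C4 would be the more advanced did not hold. On the breaking bond: N5-C4 stands at 35% of its change in bond order. Over the three, the three forming and breaking bonds have made 48% of their change in bond order on average.

Where does the charge sit in the ring? The calculation gives N6 with a charge of -0.52 e and N5 with a charge of -0.28 e, beside C4 with a charge of 0.19 e and C7 with a charge of -0.01 e.

How are the energies counted? The convention is this: unless something else is named, an energy here is an electronic energy at B3LYP-D3/TZVP in the gas phase, and a barrier is counted from the separate reactants, each as the data set optimised it on its own. The RGD1 data set gives the energies, at B3LYP-D3/TZVP; ours, on the set's geometries, are the bond orders and charges, at B3LYP-D3(BJ)/def2-SVP; the set assigned the saddle point to this reaction with a trained classifier, and it reports no path followed from it at a DFT level.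

How high is the saddle point? The calculation gives a barrier in electronic energy at B3LYP-D3/TZVP in the gas phase (above the separate reactants, each as the data set optimised it on its own) that comes to 61.8 kcal/mol.

And the two sides against each other? The calculation gives a reaction energy in electronic energy at B3LYP-D3/TZVP in the gas phase (between the molecules of the two sides, each as the data set optimised it on its own) that comes to -23.8 kcal/mol. At this level, the calculation puts the two sides further apart than the forecaster assumed, with the product below the separate reactants. For the way back it gives an 85.6 kcal/mol reverse barrier in electronic energy at B3LYP-D3/TZVP in the gas phase (above the product as the data set optimised it on its own).

What became of the forecast, item by item? On the place of the saddle point: the blind forecast that the transition state would be central holds: the saddle point is central. On N6-C4: the blind forecast of 1.85 Å for N6-C4 at the transition state is 0.04 Å longer than the calculated value and counts as a hit. On C7-N5: the forecast of 2.05 Å for C7-N5 is 0.31 Å longer than the calculated value. On the barrier: the blind forecast of 38.0 kcal/mol for the barrier in electronic energy at B3LYP-D3/TZVP in the gas phase (above the separate reactants, each as the data set optimised it on its own) lies 23.8 kcal/mol under the calculated value.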